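`C[C:9]1(C)[CH:4]=[CH:8][CH:5]=[C:2](c2ccco2)[S:7]1`

Bonds to make and break, by label: S7-C9 is the bond that breaks, and five more bonds change their drawn order around it, all read from `C[C:9]1(C)[CH:4]=[CH:8][CH:5]=[C:2](c2ccco2)[S:7]1>>C[C:9](C)=[CH:4]/[CH:8]=[CH:5]\[C:2](c1ccco1)=[S:7]`. The step drawn here, read from left to right, is a six-electron ring opening of a 2H-thiopyran, in which the bond from sulfur to the saturated ring carbon breaks, to an open-chain thiocarbonyl compound with a cis middle double bond. On the left stands a six-membered ring of one sulfur and five carbons, carrying two double bonds. Those two are C4-C8 and C5-C2. On the right stands an open-chain molecule, with S7 and C9 at opposite ends of the path that runs S7, C2, C5, C8, C4, C9. Going through the drawn changes one at a time: C4-C8 drops to a single bond, and C5-C2 drops to a single bond. S7-C2 rises to a double bond, and that is the thiocarbonyl group of the product. C9-C4 rises to a double bond, and C8-C5 rises to a double bond. Each of these three double bonds sits on a pair of atoms already joined by a single bond on the left, which leaves no pair of atoms bonded on the right that was unbonded on the left. As for what the reacting atoms carry: C9 has two methyl groups, C2 has the furyl group, bound through the furan carbon next to its oxygen, and C4, C8 and C5 have one hydrogen each.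

Geometries, harmonic frequencies and energies are all computed at B3LYP-D3(BJ)/def2-SVP in the gas phase; a reaction energy here is the product side's energy less the reactant side's, taken between the reactant and the product, each at its lowest located minimum; the class is one in which one molecule becomes another. For this step the calculation gives a reaction energy of 11.2 kcal/mol in electronic energy and of 10.4 kcal/mol with zero-point energy: its correction is -0.8 kcal/mol. Zero-point energy is what vibrations hold even at absolute zero; the number of molecules stays the same, so no free motion is traded for vibration: the correction comes from vibrations that have grown stiffer or softer. Taking every class together, over 14,077 computed steps in which one molecule becomes another, none larger than 26 non-hydrogen atoms, the corrections have their median at 0.0 kcal/mol; -0.9 kcal/mol to +1.8 kcal/mol holds four in five; where no class is known, nothing is added to the electronic reaction energy; keep a margin of 1.8 kcal/mol. For the 290 steps counted in this class alone the correction has a median of -1.0 kcal/mol and spans -1.2 kcal/mol to -0.8 kcal/mol in four cases of five; the step told here stands at the upper end of that range. Knowing the class sharpens the estimate: take 1.0 kcal/mol off the electronic reaction energy of a further step to reach the one with zero-point energy, margin 0.2 kcal/mol, that range's farthest reach from its median; neither margin says how accurate a reaction energy is at this level: each measures the spread of the correction. On this step the coarser rule adds nothing: 11.2 kcal/mol against 10.4 kcal/mol computed, 0.8 kcal/mol apart, inside the coarser rule's margin of 1.8 kcal/mol. The class's rule, worked likewise: 11.2 kcal/mol less 1.0 kcal/mol gives 10.2 kcal/mol, 0.2 kcal/mol from the computed 10.4 kcal/mol, inside the class's margin of 0.2 kcal/mol; the nearer estimate is the class's. This step's electronic reaction energy is better taken from ωB97M-V/def2-TZVP, which on the same geometries gives +18.8 kcal/mol.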